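Which groups sit on the reacting atoms? The reaction as drawn is `[H]/N=[C:9](/C)[C@H:5](C)[CH:8]=[O:3]>>[H]/N=[C:9](/C)[O:3]/[CH:8]=[CH:5]\C`.

Sorted by what happens to the bonds, this step stands with steps that start from one molecule, from two public data sets, recomputed at one level, in which likewise a carbon-oxygen bond forms, a carbon-carbon bond breaks, a carbon-carbon single bond becomes a double bond and a carbon-oxygen double bond becomes a single bond.

The class takes in which changing bonds share an atom and leaves out all else in a structure; in size the members go up to 10 non-hydrogen atoms.

What is the reactant? It is one open-chain molecule, an aldehyde whose neighbouring carbon also carries an imine group. C8 is the aldehyde carbon: it bears one hydrogen, is double-bonded to O3 and is joined to C5. C5 is a stereocentre as drawn: it bears one hydrogen and a methyl group, and it links C8 to C9. C9 is the imine carbon: it bears a methyl group and is double-bonded to a nitrogen that carries one hydrogen.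

Which bonds change? C9-O3 forms, between the imine carbon and the aldehyde oxygen. C5-C9 breaks. C5-C8 rises to a double bond. C8-O3 drops to a single bond. At the saddle point C5, C8, O3 and C9 form a ring of four atoms.

What is new in the product? It is an imidate, in which O3 bridges C9 and C8. C9 now bears O3, its methyl group and the nitrogen. C8 and C5 share the new double bond and each bears one hydrogen, and C5 has lost its stereocentre. The methyl group on C5 is drawn on the same side of that double bond as O3.

B3LYP-D3(BJ)/def2-SVP for energies, geometries and harmonic frequencies alike, an ideal gas at 298.15 K and 1 atm; in this class one molecule passes through the saddle point, and barriers count from the minimum at the reactant end of the path.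

To reach a free energy of activation the electronic barrier is corrected for zero-point energy, for thermal enthalpy and, through minus the temperature times its change, for entropy.

This step's barrier is 70.3 kcal/mol in electronic energy and 68.0 kcal/mol in free energy: a correction of -2.3 kcal/mol.

244 steps counted for the class: a median correction of -1.8 kcal/mol, four in five between -3.2 kcal/mol and -0.4 kcal/mol; this step's correction lies inside that range.

For a further step of the class: its electronic barrier less 1.8 kcal/mol, margin 1.4 kcal/mol: enough in at least four of five counted steps.

Here: 70.3 kcal/mol less 1.8 kcal/mol leaves 68.5 kcal/mol, against 68.0 kcal/mol computed: 0.5 kcal/mol apart, inside the margin.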